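`[CH2:9]=[N+:4]=[N-:3].O=S(=O)(c1ccc(Cl)cc1)[C:5]#[N:6]>>O=S(=O)(c1ccc(Cl)cc1)[C:5]1=[N:6][N:3]=[N:4][CH2:9]1`

`C[CH:9]=[N+:4]=[N-:3].O=S(=O)(c1ccc(Cl)cc1)[C:5]#[N:6]>>C[C@@H:9]1[N:4]=[N:3][N:6]=[C:5]1S(=O)(=O)c1ccc(Cl)cc1`

Taken from left to right as drawn, the one reaction is a 1,3-dipolar cycloaddition of a diazo compound to a cyano group and so is the other.

The hydrogen member and the methyl member share one partner on the left-hand side: a sulfonyl cyanide whose sulfur carries a para-chlorophenyl ring and whose cyano group consists of C5 and N6, with C5 bonded to sulfur. The other partner in each reaction is a diazo compound, a chain of the three atoms C9, N4 and N3, with a formal positive charge on N4 and a formal negative charge on the terminal N3. The right-hand side of each reaction is a single molecule containing a ring of five atoms in the order C5, N6, N3, N4, C9, with the sulfonyl group on C5. In both reactions, two bonds are new on the right-hand side: C9-C5 forms between the carbon end of the diazo chain and the cyano carbon, and N3-N6 forms between the terminal nitrogen and the cyano nitrogen. Every pair of atoms bonded on the left-hand side is still bonded on the right-hand side. C9-N4 drops to a single bond, C5-N6 drops to a double bond, and the formal charges on N4 and N3 are gone. The one group that differs sits on C9: the hydrogen member has a hydrogen atom there, the methyl member a methyl group. C9 is itself an atom whose bonds change, and the group stands directly on it on each side: on the left-hand side on the diazo carbon bonded to N4, on the right-hand side on the ring carbon bonded to N4 and C5.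

Neither the kind of energy nor the level changes: each number is an electronic reaction energy at B3LYP-D3(BJ)/def2-SVP; reaction energies are ranked with their signs, the more negative being the lower, and not ranked at 1.0 kcal/mol or less apart; both reaction energies are defined alike: the difference between the separate, relaxed molecules of the two sides, with the left-hand side subtracted; structures are not part of the comparison: reactants and products are the gas-phase ones in both media.

In the gas phase the reaction energy of the hydrogen member is -22.1 kcal/mol and that of the methyl member -25.9 kcal/mol; the methyl member's reaction energy is the lower of the two, by 3.8 kcal/mol.

The hydrogen member has a reaction energy of -24.1 kcal/mol in a conductor-like polarizable continuum model of acetonitrile, the methyl member one of -26.9 kcal/mol; the two differ by 2.8 kcal/mol, with the methyl member the lower.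

Run the methyl member's reaction forwards and the hydrogen member's backwards, on paper: the energy of that exchange is the methyl member's reaction energy less the hydrogen member's.

The hydrogen member's reaction energy shifts by -2.0 kcal/mol between the gas phase and the conductor-like model of acetonitrile; the methyl member's shifts by -1.0 kcal/mol; that takes the difference from -3.8 kcal/mol to -2.8 kcal/mol: a change of 1.0 kcal/mol.

From 39 reactions of this class 47 pairs were formed and counted: 1.0 kcal/mol is the median size of a difference's change, 1.5 kcal/mol that of a reaction energy's shift; in eight pairs out of ten the change is 2.3 kcal/mol or less; for the 38 pairs that can be ranked in the gas phase, the ranking in the conductor-like model of acetonitrile is the same in 26, reversed in 1 and too close to call in 11; this pair was itself counted.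

In the case of one more pair from this class, take the difference as it stands in the gas phase and use that value in the conductor-like model of acetonitrile: eight pairs out of ten stay within 2.3 kcal/mol; the lower member stays the lower in 26 of 38 pairs that can be ranked; the 1.0 kcal/mol of a difference compares with 1.5 kcal/mol for a reaction energy on its own: larger, though not double; what is measured is the change of medium, not the error of the continuum model.

In this pair the difference changes by 1.0 kcal/mol, within the rule's 2.3 kcal/mol; and the methyl member keeps the lower reaction energy from the gas phase to the conductor-like model of acetonitrile.

How often such an estimate holds was counted on some computed cases of the class; for further cases it may hold less often.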